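`C/[N:8]=[C:3](\C)[O:4][c:6]1ccc(OC(F)(F)F)cc1`

How high is the barrier of the step below, how long are C6-N8 and C6-O4 at its transition state, and where along the path does that transition state stand?

The forecaster could see the structures, the bonds that change and what was asked, and it saw no number from the calculation. The step in front of it was `C/[N:8]=[C:3](\C)[O:4][c:6]1ccc(OC(F)(F)F)cc1>>C[N:8]([C:3](C)=[O:4])[c:6]1ccc(OC(F)(F)F)cc1`. The step drawn here, read from left to right, is a Chapman rearrangement.

On the left, the benzene ring is attached through C6 to O4, and O4 is attached to C3. C3 carries a methyl group and a double bond to N8, and N8 carries the second methyl group. On the right, the ring sits on N8, and O4 is a carbonyl oxygen on C3. The C6-N8 bond forms and the C6-O4 bond breaks in the same step. C3-N8 drops to a single bond, and O4-C3 rises to a double bond. C3 stays attached to both N8 and O4 at both ends. The trifluoromethoxy group stands across the ring from C6 and takes no part in the bond changes as drawn.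

The forecaster reasoned that N8 would attack C6 with its lone pair while O4 would depart. It reasoned that the link through C3 would force C3, N8, C6 and O4 into a cyclic transition state, and it expected that arrangement to carry an intrinsic cost of its own. The forecaster pictured a nucleophilic substitution at the ring carbon with negative charge building up in the ring. It argued that addition and departure at one carbon within a rigid ring would have to run in concert, with no room for an intermediate. The trifluoromethoxy group should ease the climb slightly by induction, and the methyl groups should contribute next to nothing electronically. The forecaster concluded that the barrier would be typical of thermal migrations of this kind. For the geometry, the two changing bonds were expected to have like lengths, each roughly midway between bonded and separated. The forecaster inferred from these balanced bonds that the transition state would be central.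

Now the calculation. The path has a single stage. Its saddle point has a single imaginary frequency of 590i cm-1. Of the stretching of the two forming and breaking bonds in the imaginary mode, C6-O4 makes up 54%.

Take the new bond. The path closes with a C6-N8 distance of 1.42 Å at the product end of the path. The optimised saddle point has a C6-N8 distance of 1.81 Å at the transition state, and the forecast of 1.95 Å for C6-N8 is 0.14 Å longer than the calculated value and counts as a hit.

Now the bond to oxygen. The path opens with a C6-O4 distance of 1.38 Å at the reactant end of the path. The same optimised structure has a C6-O4 distance of 1.68 Å at the transition state. The forecast of 1.95 Å for C6-O4 is 0.27 Å longer than the calculated value.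

How far have the bonds come? Here by bond order is meant the Wiberg bond order in the IAO basis, by charge the IAO charge, at B3LYP-D3(BJ)/def2-SVP. The calculation finds a bond order of 0.53 for C6-N8 at the transition state and a bond order of 0.59 for C6-O4. Around C3 stand a bond order of 1.26 for O4-C3 and a bond order of 1.56 for C3-N8. C6-N8 has made 50% of its change in bond order, and C6-O4 has made 40% of its change in bond order. The two forming and breaking bonds have made 45% of their change in bond order on average. On the position along the path, the blind forecast that the transition state would be central holds: the transition state is central.

That leaves the energy, and energies are given in free energy (harmonic, 1 M) at ωB97M-V/def2-TZVP//B3LYP-D3(BJ)/def2-SVP in the gas phase, unless something else is named, and a barrier is counted from the minimum at the reactant end of the path. Between the two ends of the step stands a -15.7 kcal/mol reaction energy in free energy (harmonic, 1 M) between the minima at the two ends of the path at ωB97M-V/def2-TZVP//B3LYP-D3(BJ)/def2-SVP in the gas phase. For the height of the saddle point, the barrier in free energy (harmonic, 1 M) above the minimum at the reactant end of the path in the gas phase, always with the saddle point and the minima on both sides as optimised at B3LYP-D3(BJ)/def2-SVP, comes to 39.0 kcal/mol at B3LYP-D3(BJ)/def2-SVP, 42.2 kcal/mol at M06-2X/def2-TZVP, 39.3 kcal/mol at ωB97X-D/def2-SVP, 39.5 kcal/mol at ωB97X-D/def2-TZVP and 39.3 kcal/mol at ωB97M-V/def2-TZVP. The blind forecast of 39.0 kcal/mol for the barrier in free energy (harmonic, 1 M) above the minimum at the reactant end of the path at ωB97M-V/def2-TZVP//B3LYP-D3(BJ)/def2-SVP in the gas phase lies 0.3 kcal/mol under the calculated value and counts as a hit.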